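I take the drawing as it stands: `C[C:5](=O)[O:7]/[C:8](C)=[N:4]/c1ccccc1F>>C[C:5](=O)[N:4](c1ccccc1F)[C:8](C)=[O:7]`. The forecaster thought of a walk at first sight: the acetyl group should move from oxygen to nitrogen.

I read the atoms one by one. C5 is the carbonyl carbon of the acetyl group, and it sits on O7. O7 is bonded to C8. C8 carries a methyl group and a double bond to N4. N4 carries an aryl ring, and that ring has a fluorine on the carbon next to the one bonded to N4. On the right side, N4 holds three groups: the aryl ring, the acetyl group through C5, and C8. C8 has its double bond to O7 there. So N4-C5 forms and O7-C5 breaks. C8-O7 rises to a double bond, and C8-N4 drops to a single bond. That settles the drawing.

The step drawn here, read from left to right, is a Mumm rearrangement.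

I follow the forecast one step at a time. The forecaster reasoned that the lone pair on N4 would attack C5. It expected O7 to let go of C5 in the same motion. The forecaster pictured N4, C8, O7 and C5 closing a small ring. It thought that this ring would cost energy. C5 should turn pyramidal on the way, and its carbonyl oxygen should take on negative charge.

The substituents came next in that reasoning. The forecaster reasoned that the aryl ring would delocalize the lone pair on N4. It argued that the fluorine would withdraw further. That should make N4 a weaker nucleophile and push the barrier up. The forecaster judged that the methyl groups on C5 and C8 would matter little. It reasoned that no surrounding medium would ease the charge separation. The forecaster concluded that all this would fix one figure for the barrier.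

Then came the geometry. The forecaster pictured a nearly symmetric transition state. It expected a stretched O7-C5 bond and a forming N4-C5 bond, each with a length of its own. The forecaster reasoned that the two bonds would be comparably developed. That would place the saddle point near the middle of the path.

I write those commitments down and turn to the calculation. Energies are given in electronic energy at M06-2X/def2-TZVP//B3LYP-D3(BJ)/def2-SVP in the gas phase, unless something else is named, and a barrier is counted from the reactant at its lowest located minimum.

I settle the two ends of the step before anything between them. The calculation sets them apart with a -11.9 kcal/mol reaction energy in electronic energy between the separate, relaxed molecules of the two sides at M06-2X/def2-TZVP//B3LYP-D3(BJ)/def2-SVP in the gas phase.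

Does a surrounding medium move the climb? Going from the gas phase to the SMD (solvation model based on density) continuum model of acetonitrile at B3LYP-D3(BJ)/def2-SVP, in electronic energy, moves the barrier, counted from the reactant at its lowest located minimum, by 0.9 kcal/mol, which counts as about the same. Going from the gas phase to the SMD (solvation model based on density) continuum model of toluene at B3LYP-D3(BJ)/def2-SVP, in electronic energy, moves the barrier, counted from the reactant at its lowest located minimum, by 1.0 kcal/mol, which counts as about the same.

Now the height of the climb, one functional after the other. Keeping the structures of the saddle point and of the minima on both sides as B3LYP-D3(BJ)/def2-SVP gave them, the barrier in electronic energy above the reactant at its lowest located minimum in the gas phase is 16.6 kcal/mol at B3LYP-D3(BJ)/def2-SVP, 16.5 kcal/mol at PBE0-D3(BJ)/def2-SVP, 16.3 kcal/mol at PBE0-D3(BJ)/def2-TZVP, 18.2 kcal/mol at ωB97X-D/6-311+G(d,p) and 21.4 kcal/mol at M06-2X/def2-TZVP. The blind forecast of 30.0 kcal/mol for the barrier in electronic energy above the reactant at its lowest located minimum at M06-2X/def2-TZVP//B3LYP-D3(BJ)/def2-SVP in the gas phase lies 8.6 kcal/mol over the calculated value.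

Back to the structures. I take the bond that must break. Along the path I read an O7-C5 distance of 1.40 Å at the reactant end of the path, and then an O7-C5 distance of 1.80 Å at the transition state. The forecast of 1.80 Å for O7-C5 is exactly the calculated value and counts as a hit.

Now the bond that must form. I read an N4-C5 distance of 1.43 Å at the product end of the path, and then an N4-C5 distance of 1.91 Å at the transition state. The forecast of 1.90 Å for N4-C5 is 0.01 Å shorter than the calculated value and counts as a hit.

Distances alone leave me short, so I move to electron counts. By bond order is meant the Wiberg bond order in the IAO basis, by charge the IAO charge, at B3LYP-D3(BJ)/def2-SVP. Around C5 the calculation has N4-C5 with a bond order of 0.40 at the transition state and O7-C5 with a bond order of 0.44. Around C8 it has C8-O7 with a bond order of 1.35 and C8-N4 with a bond order of 1.47.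

I check the atoms one at a time, each from the reactant onward. For the oxygen I note a charge of -0.32 e on O7 at the reactant end of the path and a charge of -0.43 e on O7 at the transition state. For the nitrogen I note a charge of -0.32 e on N4 at the reactant end of the path and a charge of -0.29 e on N4 at the transition state. For the carbon in the middle I note a charge of 0.53 e on C5 at the reactant end of the path and a charge of 0.50 e on C5 at the transition state.

One question remains: how far has each bond come? N4-C5 stands at 38% of its change in bond order, and O7-C5 stands at 54% of its change in bond order. The two forming and breaking bonds have made 46% of their change in bond order on average, with a synchronicity of 0.83 at the transition state. The blind forecast that the transition state would be central holds: the saddle point is central.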